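Start from the drawing, `C[C:4]1=[CH:6][C:3](=O)[C@@:7]1(C)Cl`. The ring has four carbons: C3, C6, C4 and C7. C3 carries the carbonyl oxygen. C6 carries one hydrogen and is double-bonded to C4, and C4 carries a methyl group. C7 is the stereocentre: it carries a methyl group and a chlorine atom and is bonded to both C3 and C4. So the carbonyl carbon and the chlorine-bearing carbon are neighbours in the ring.

The E-alkene path is `C[C:4]1=[CH:6][C:3](=O)[C@@:7]1(C)Cl>>C/[C:4]([CH:6]=[C:3]=O)=[C:7](/C)Cl`, and the Z-alkene path is `C[C:4]1=[CH:6][C:3](=O)[C@@:7]1(C)Cl>>C/[C:4]([CH:6]=[C:3]=O)=[C:7](\C)Cl`. C3-C7 breaks and the ring opens. C3-C6 rises to a double bond, and this gives the ketene end, with C3 between C6 and the oxygen. C4-C7 rises to a double bond, and C6-C4 drops to a single bond.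

Both paths share these four changes, so the fork is not in the bonds. It sits in the shape of the new C4-C7 double bond. C4 keeps its methyl group and C6, and C7 keeps its methyl group and chlorine. In the E-alkene product `C/[C:7](Cl)=[C:4](/C)[CH:6]=[C:3]=O` the methyl group on C7 stands on the same side of that double bond as C6, and the chlorine stands on the side of the C4 methyl group. In the Z-alkene product `C/[C:7](Cl)=[C:4](\C)[CH:6]=[C:3]=O` the two swap places: the chlorine stands on the C6 side, and the C7 methyl group on the side of the C4 methyl group.

The forecaster pictured the two paths as two senses of rotation at C7. The forecaster reasoned that the E-alkene path would swing the methyl group inward and the chlorine outward, and that the Z-alkene path would do the reverse. An outward group with filled lone pairs should donate into the emptying part of the breaking bond. The same group turned inward should meet repulsive overlap with the filled part of that bond. The forecaster judged that chlorine would be a stronger donor in this sense than a methyl group. The forecaster expected that the E-alkene path would have the lower barrier. The forecaster argued that the inward methyl group would moderate the split, and it also guessed a size for the gap.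

Energies are given in electronic energy at ωB97M-V/def2-TZVP//B3LYP-D3(BJ)/def2-SVP in the gas phase, unless something else is named, and a barrier is counted from the reactant at its lowest located minimum. As to the two barriers, the blind forecast that the E-alkene path would have the lower barrier holds: the barrier in electronic energy above the reactant at its lowest located minimum at ωB97M-V/def2-TZVP//B3LYP-D3(BJ)/def2-SVP in the gas phase on the E-alkene path, 29.7 kcal/mol, is lower than that on the Z-alkene path, 37.1 kcal/mol. The blind forecast of 4.0 kcal/mol for the gap by which the E-alkene path would lie below the other, both barriers taken in electronic energy above the reactant at its lowest located minimum at ωB97M-V/def2-TZVP//B3LYP-D3(BJ)/def2-SVP in the gas phase, came out 3.4 kcal/mol too small.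

Side by side in the calculation, the barrier in electronic energy above the reactant at its lowest located minimum at ωB97M-V/def2-TZVP//B3LYP-D3(BJ)/def2-SVP in the gas phase of the Z-alkene path lies 7.4 kcal/mol above that of the E-alkene path. The E-alkene path is favoured over the Z-alkene path, of the paths computed.

Next question: what do the two transition states look like at the bond that breaks? By bond order is meant the Wiberg bond order in the IAO basis, at B3LYP-D3(BJ)/def2-SVP. In the calculation, the share of its change in bond order that C3-C7 has made at the E-alkene transition state, 60%, and that at the Z-alkene transition state, 62%, are about the same. For the place of the saddle point along the path, the transition state is late in both paths.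

Now the two sides of the reaction. Both products are open-chain ketenes, and they differ only in the geometry at the C4-C7 double bond. The reaction energy in electronic energy between the separate, relaxed molecules of the two sides at ωB97M-V/def2-TZVP//B3LYP-D3(BJ)/def2-SVP in the gas phase on the E-alkene path, 2.2 kcal/mol, and that on the Z-alkene path, 1.4 kcal/mol, are about the same.

For comparison, the barrier in electronic energy above the reactant at its lowest located minimum at B3LYP-D3(BJ)/def2-SVP in the gas phase on the E-alkene path, 26.7 kcal/mol, is lower than that on the Z-alkene path, 34.3 kcal/mol.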